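The ring of reacting atoms at the transition state of `COC(=O)[C:2]#[N+:7][N-:6]C.C1[CH:3]=[CH:9]1>>COC(=O)[C:2]1=[N:7][N:6](C)[C@@H:9]2C[C@H:3]12` has five members: C2, N7, N6, C9 and C3. Where do these atoms come from? Three belong to the chain of `C[N-][N+]#CC(=O)OC` and two to the double bond of `C1=CC1`.

What does the chain look like as drawn? C2 carries the methyl ester group and is joined to N7 by a triple bond. N7 bears a formal positive charge. N6 bears a formal negative charge and a methyl group. The chain runs C2, N7, N6, so its two ends are C2 and N6.

What does the partner offer? It is a ring of three carbon atoms. C3 and C9 are joined by a double bond and each bears one hydrogen, and a methylene carbon links them on the other side.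

Which new bonds appear? The two ends of the chain meet the two ends of the double bond: C2-C3 forms and N6-C9 forms. Two bonds form in this step and none breaks.

What becomes of the bonds already present? C2-N7 drops to a double bond, and C3-C9 drops to a single bond. N6-N7 is a single bond as drawn on both sides.

What comes out? The product `COC(=O)[C:2]1=[N:7][N:6](C)[C@@H:9]2C[C@H:3]12` holds a five-membered ring through C2, N7, N6, C9 and C3, and this ring shares C3-C9 with the three-membered ring of the partner. The ester group stays on C2 and the methyl group stays on N6. N7 and N6 carry no formal charge in the product.

How high is the barrier to this step?

Energies are electronic, at B3LYP-D3(BJ)/def2-SVP; the barrier is counted from the complex of the two partners; each number in a solvent rests on single points at the gas-phase geometries and is set against the gas phase; 0.5 kcal/mol or less counts as about the same. The calculation gives this step a barrier of 3.5 kcal/mol in the gas phase.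

In acetonitrile the conductor-like model raises the barrier by 0.7 kcal/mol and SMD raises it by 0.9 kcal/mol. In toluene the conductor-like model raises the barrier by 0.4 kcal/mol and SMD raises it by 0.6 kcal/mol: the first counts as about the same as in the gas phase. In the conductor-like model the barrier comes out about the same in acetonitrile and in toluene: 0.3 kcal/mol apart.

By charge is meant the IAO charge. The labelled atoms are, as drawn, C2, N7 and N6 of the chain and C3 and C9 of the ring partner: C2-C3 and N6-C9 form at them, C2-N7 drops to a double bond and C3-C9 drops to a single bond. The labelled atoms bear 0.12 e less charge, whatever its sign, at the transition state than at the reactant end of the path. Of every 100 steps computed alike whose labelled atoms bear over 0.10 e less charge, signs aside, at the transition state, acetonitrile in the conductor-like model lowers the barrier in 31, leaves it about the same in 36 and raises it in 33: this step is one of the 33 with the higher barrier; in SMD acetonitrile raises this step's barrier.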